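`CC[C@:5]1(C(F)(F)F)[CH2:3][C:7](=O)[O:1]1>>CC[C:5](C(F)(F)F)=[CH2:3].O=[C:7]=[O:1]`

`CC[C@@:5]1(c2cc(F)cc(F)c2)[CH2:3][C:7](=O)[O:1]1>>CC[C:5](c1cc(F)cc(F)c1)=[CH2:3].O=[C:7]=[O:1]`

As drawn, from left to right, either reaction is a loss of carbon dioxide from a beta-lactone ([2+2] cycloreversion to an alkene).

What stays the same in both reactions is the reacting core: a four-membered lactone ring made of one ring oxygen, a carbonyl carbon, a methylene carbon and a ring carbon that carries no hydrogen. Around the ring the atoms stand in the sequence O1, C7, C3, C5, with C5 bonded back to O1. C7 carries the carbonyl oxygen outside the ring, C3 carries two hydrogens, and C5 carries an ethyl group in the trifluoromethyl member and in the 3,5-difluorophenyl member alike. The drawing marks two bonds that break in both reactions: C3-C7 and C5-O1. C3-C5 rises to a double bond. O1-C7 rises to a double bond. The one group changed from member to member is the remaining substituent on C5, so it sits directly on a reacting atom, an atom at one end of the breaking bond C5-O1. In the trifluoromethyl member this group is a carbon bearing three fluorine atoms. In the 3,5-difluorophenyl member it is a phenyl ring, bonded to C5 through one ring carbon, with a fluorine atom on each of the two ring carbons meta to that bond. Both reactions give carbon dioxide, built from C7, O1 and the carbonyl oxygen. The second product of each is an alkene with C3 as its methylene end and with the ethyl group and the changed group on C5.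

The numbers compared are barriers at B3LYP-D3(BJ)/def2-SVP in the gas phase; which barrier is the lower is said only for gaps over 1.0 kcal/mol; either member's barrier starts from the reactant at its lowest located minimum; each structure is optimised at B3LYP-D3(BJ)/def2-SVP, and the harmonic frequencies are computed on it at the same level; the zero-point-corrected energy is the electronic energy plus the zero-point energy of the harmonic vibrations.

In electronic energy the barrier is 39.3 kcal/mol for the trifluoromethyl member and 34.0 kcal/mol for the 3,5-difluorophenyl member: the two lie 5.3 kcal/mol apart, and the 3,5-difluorophenyl member has the lower barrier.

The trifluoromethyl member's barrier stands at 36.7 kcal/mol and the 3,5-difluorophenyl member's at 31.8 kcal/mol in the zero-point-corrected energy; the gap is 4.9 kcal/mol, and the lower barrier is the 3,5-difluorophenyl member's.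

The barriers move by -2.6 kcal/mol for the trifluoromethyl member and by -2.2 kcal/mol for the 3,5-difluorophenyl member between electronic energy and the zero-point-corrected energy: the gap (the 3,5-difluorophenyl member's barrier less the trifluoromethyl member's) goes from -5.3 kcal/mol to -4.9 kcal/mol and so moves by 0.4 kcal/mol.

With 196 pairs of 106 reactions of this class counted, the sizes of the moves have these medians: 2.5 kcal/mol for a barrier, 0.2 kcal/mol for a gap; for eight of ten gaps the move is 0.3 kcal/mol or less; the order that is called in electronic energy, in 151 pairs, stands in the zero-point-corrected energy in 145, is turned round in none and is too close to call in 6; this pair is among those counted.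

Where a further pair of the class comes in, what the gap is in electronic energy serves as the estimate in the zero-point-corrected energy, and 0.3 kcal/mol is what eight of ten keep within; against a gap's 0.2 kcal/mol, a barrier's own median move is 2.5 kcal/mol: twice as much or more; what is counted is how the change of the kind of energy carries through a pair, not the error of the harmonic treatment.

Worked on this pair: a move of 0.4 kcal/mol, beyond the 0.3 kcal/mol that eight of ten keep; the pair's order holds: the 3,5-difluorophenyl member has the lower barrier in electronic energy and in the zero-point-corrected energy.

How often such an estimate holds was counted on some computed cases of the class; for further cases it may hold less often.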